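`C[S:7](C)=O.Fc1cc(F)cc([C:8](=[O:4])[O:9][OH:5])c1`

Sulfur S7 bears two methyl groups and one oxygen. In the partner, O5 carries H5 and is joined to O9. O9 sits on C8, and C8 also carries O4 and a benzene ring with fluorine atoms at both positions meta to C8.

Drawn with labels, the step is `C[S:7](C)=O.Fc1cc(F)cc([C:8](=[O:4])[O:9][OH:5])c1>>C[S:7](C)(=O)=[O:5].Fc1cc(F)cc([C:8]([OH:4])=[O:9])c1`. As drawn, from left to right, this step is an oxidation of a sulfoxide to a sulfone by a peracid. S7-O5 forms and H5-O4 forms, while O5-H5 and O5-O9 break. As drawn, C8-O4 drops to a single bond and O9-C8 rises to a double bond.

What should the climb cost? The forecaster reasoned that S7 would attack O5 along the axis of the weak oxygen-oxygen bond. The forecaster argued that the oxygen on S7 would make this sulfur a weaker nucleophile than that of a sulfide. It reasoned that the two fluorine atoms would make O5 more electrophilic and the departing acid a better leaving group. It concluded that the fluorine effect would partly offset the weaker nucleophile.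

What should the step release? The forecaster reasoned that a very weak oxygen-oxygen bond would give way to a very strong sulfur-oxygen bond. It expected the oxygen-hydrogen bonds on the two sides to be comparable. It concluded that the step should run downhill.

Now the barrier itself. What follows is electronic energy at ωB97M-V/def2-TZVP on geometries from B3LYP-D3(BJ)/def2-SVP in the gas phase wherever nothing else is named, with each barrier counted from the separated molecules. The calculation gives a barrier of 15.3 kcal/mol in electronic energy above the separated molecules at ωB97M-V/def2-TZVP//B3LYP-D3(BJ)/def2-SVP in the gas phase. The blind forecast of 15.0 kcal/mol for the barrier in electronic energy above the separated molecules at ωB97M-V/def2-TZVP//B3LYP-D3(BJ)/def2-SVP in the gas phase was 0.3 kcal/mol too low, which counts as a hit.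

How does that figure depend on the kind of energy? With zero-point energy comes a barrier of 15.2 kcal/mol in electronic energy with zero-point energy above the separated molecules at ωB97M-V/def2-TZVP//B3LYP-D3(BJ)/def2-SVP in the gas phase. Enthalpy shows a barrier of 15.3 kcal/mol in enthalpy above the separated molecules at ωB97M-V/def2-TZVP//B3LYP-D3(BJ)/def2-SVP in the gas phase.

The free energy of activation is the free energy of the saddle point minus that of the separated reactants, at a given temperature and standard state. The harmonic treatment yields a barrier of 25.7 kcal/mol in free energy (harmonic, 1 atm) above the separated molecules at ωB97M-V/def2-TZVP//B3LYP-D3(BJ)/def2-SVP in the gas phase. Treating the low modes after Grimme yields a barrier of 27.7 kcal/mol in free energy (low modes after Grimme, 1 atm) above the separated molecules at ωB97M-V/def2-TZVP//B3LYP-D3(BJ)/def2-SVP in the gas phase. The same treatment with the other standard state brings a barrier of 25.8 kcal/mol in free energy (low modes after Grimme, 1 M) above the separated molecules at ωB97M-V/def2-TZVP//B3LYP-D3(BJ)/def2-SVP in the gas phase.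

What happens on the same geometries with other methods? With the saddle point and the minima on both sides kept as optimised at B3LYP-D3(BJ)/def2-SVP, the barrier in electronic energy above the separated molecules in the gas phase comes to 4.3 kcal/mol at B3LYP-D3(BJ)/def2-SVP, 4.8 kcal/mol at B3LYP-D3(BJ)/def2-TZVP, 16.7 kcal/mol at M06-2X/6-311+G(d,p), 8.1 kcal/mol at PBE0-D3(BJ)/def2-TZVP and 15.3 kcal/mol at ωB97M-V/def2-TZVP.

Continuum solvent comes last. For acetonitrile, going from the gas phase to the SMD (solvation model based on density) continuum model of acetonitrile at B3LYP-D3(BJ)/def2-SVP, in electronic energy, moves the barrier, counted from the separated molecules, by 0.8 kcal/mol, which counts as about the same.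

Where does the step lead? The path ends with a reaction energy of -82.7 kcal/mol in electronic energy between the minima at the two ends of the path at ωB97M-V/def2-TZVP//B3LYP-D3(BJ)/def2-SVP in the gas phase. The blind forecast of -62.0 kcal/mol for the reaction energy in electronic energy between the separate, relaxed molecules of the two sides at ωB97M-V/def2-TZVP//B3LYP-D3(BJ)/def2-SVP in the gas phase was 10.9 kcal/mol too high.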